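Take the two rings as drawn, `C[C:7]1=[C:8](c2ccoc2)[CH2:4][C:3](=O)[O:6][CH2:9]1` for the 3-furyl member and `CC(=O)O[C:8]1=[C:7](C)[CH2:9][O:6][C:3](=O)[CH2:4]1` for the acetoxy member. Each is a ring of six atoms. C3 is the carbonyl carbon of the ester group, O6 is the ring oxygen, and a double bond joins C7 and C8. C7 carries a methyl group, and C8 carries the group that varies: a 3-furyl group in one member, an acetoxy group in the other. Nothing else differs.

The step for the first member is `C[C:7]1=[C:8](c2ccoc2)[CH2:4][C:3](=O)[O:6][CH2:9]1>>C[C:7]([C:8](c1ccoc1)=[CH2:4])=[CH2:9].O=[C:3]=[O:6]`, and the second runs the same way. Two bonds break, C4-C3 and C9-O6, and carbon dioxide leaves. C4-C8 rises to a double bond, C7-C9 rises to a double bond, C3-O6 rises to a double bond, and C8-C7 drops to a single bond. C8 sits on neither breaking bond, and it stands next to C4, which loses its bond to C3.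

The forecaster expected C9-O6 to run ahead of C4-C3, with oxygen as the better leaving end. That would put partial positive character on C9, and this should spread through the double bond onto C8. The forecaster reasoned that a group on C8 able to feed in electron density would help the transition state more than the reactant. The acetoxy oxygen should donate its lone pairs directly into that site. The forecaster judged that the 3-furyl group would conjugate poorly. The forecaster expected the acetoxy member to have the lower barrier, and it guessed a size for the gap.

What follows is electronic energy at ωB97M-V/def2-TZVP on geometries from B3LYP-D3(BJ)/def2-SVP in the gas phase wherever nothing else is named, with each barrier counted from the reactant at its lowest located minimum. On the order of the two barriers, the blind forecast that the acetoxy member would have the lower barrier does not hold: the barrier in electronic energy above the reactant at its lowest located minimum at ωB97M-V/def2-TZVP//B3LYP-D3(BJ)/def2-SVP in the gas phase for the 3-furyl member, 43.2 kcal/mol, is lower than that for the acetoxy member, 44.5 kcal/mol. The blind forecast of 2.0 kcal/mol for the gap by which the acetoxy member would lie below the other, both barriers taken in electronic energy above the reactant at its lowest located minimum at ωB97M-V/def2-TZVP//B3LYP-D3(BJ)/def2-SVP in the gas phase, came out 3.3 kcal/mol too large. The barrier in electronic energy above the reactant at its lowest located minimum at ωB97M-V/def2-TZVP//B3LYP-D3(BJ)/def2-SVP in the gas phase of the 3-furyl member lies 1.3 kcal/mol below that of the acetoxy member.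

At each transition state the questions concern C4-C3, on the atom next to C8, and then C9-O6, on the far side of C7. Bond orders are Wiberg bond orders in the IAO basis, at B3LYP-D3(BJ)/def2-SVP. The two members are about the same in the mean share of their change in bond order that the two breaking bonds have made, the share of its change in bond order that C4-C3 has made, the share of its change in bond order that C9-O6 has made and the synchronicity, all at the transition state. Inside one member, C9-O6 is further along than C4-C3 at the transition state of the 3-furyl member. Turning to the other member, at the transition state of the acetoxy member, C9-O6 is further along than C4-C3. Along the path, the transition state is central in both members.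

The step ends at the dienes `C=C(C)C(=C)c1ccoc1` and `C=C(C)C(=C)OC(C)=O`, each with `O=C=O`. At that end of the path, the reaction energy in electronic energy between the separate, relaxed molecules of the two sides at ωB97M-V/def2-TZVP//B3LYP-D3(BJ)/def2-SVP in the gas phase for the acetoxy member, 2.9 kcal/mol, and that for the 3-furyl member, 3.8 kcal/mol, are about the same. Beside the barriers above stands a second pair, and the barrier in electronic energy above the reactant at its lowest located minimum at B3LYP-D3(BJ)/def2-SVP in the gas phase for the 3-furyl member, 37.4 kcal/mol, is lower than that for the acetoxy member, 39.4 kcal/mol.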